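I have one step to read, and I start from the drawing: `CC(=O)[C:4]#[N+:7][N-:8]C.C/[CH:2]=[CH:9]/[N+](=O)[O-]>>CC(=O)[C:4]1=[N:7][N:8](C)[C@H:9]([N+](=O)[O-])[C@H:2]1C`.

The forecaster thought at once that this step should run strongly downhill, so the transition state should sit early. The step drawn here, read from left to right, is a 1,3-dipolar cycloaddition of a nitrile imine to an alkene. Partner A is `C[N-:8][N+:7]#[C:4]C(C)=O`, which bears C4, N7 and N8, and partner B is `C/[CH:2]=[CH:9]/[N+](=O)[O-]`, which bears C2 and C9.

I read the structures atom by atom before I go on. C4 carries the acetyl group. N8 carries a methyl group. N7 stands between them, with a formal positive charge, and N8 has a formal negative charge. C2 carries a methyl group and C9 carries the nitro group. C4-C2 and N8-C9 are the two new bonds. C2-C9 drops to a single bond, and C4-N7 drops from a triple to a double bond. The product has a ring of five atoms: C4, N7, N8, C9 and C2. I commit to that reading and move to the distances.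

The forecaster reasoned that the nitro group would pull electrons from C9 and leave C2 as the electron-poor end of the alkene. The forecaster judged C4 to be the most nucleophilic site of partner A, tempered somewhat by the acetyl group. The forecaster expected C4-C2 to be noticeably shorter at the transition state than N8-C9. N8-C9 should form mostly as the ring closes after the first contact. The forecaster assumed that both ends would be polarized enough to keep the two lengths clearly apart. It guessed a figure for each distance.

Now the climb. The forecaster reasoned that partner A would be a reactive dipole with a small frontier gap toward partner B. It reasoned that the nitro group would lower the acceptor orbital of the alkene considerably. Three things should work against this: the acetyl group on C4, the methyl group in the way at C2, and the lost conjugation as partner B pyramidalizes. The forecaster concluded with one figure for the barrier above the separated molecules.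

That is the whole forecast, and I turn to the calculation. I take the path to begin with. The path runs in one stage. The saddle point carries a single imaginary frequency of 315i cm-1. Of the stretching of the two forming bonds in the imaginary mode, C4-C2 makes up 71%, and of the stretching of the two forming bonds in the imaginary mode, N8-C9 makes up 29%.

Now I go through the distances one bond at a time. The optimised transition state has a C4-C2 distance of 2.21 Å at the transition state. The forecast of 2.15 Å for C4-C2 came out 0.06 Å too short, which counts as a hit. The finished ring has a C4-C2 distance of 1.52 Å at the product end of the path.

I go on to the second new bond. The same saddle point has an N8-C9 distance of 2.51 Å at the transition state. The forecast of 2.45 Å for N8-C9 came out 0.06 Å too short, which counts as a hit. The finished ring has an N8-C9 distance of 1.44 Å at the product end of the path.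

Next I ask how far the bonding has come at the saddle point. Charges are IAO charges and bond orders are Wiberg bond orders in the IAO basis, at B3LYP-D3(BJ)/def2-SVP. The two new bonds appear as C4-C2 with a bond order of 0.30 at the transition state and N8-C9 with a bond order of 0.16. Around them the reacting frame has C4-N7 with a bond order of 1.99, C2-C9 with a bond order of 1.56 and N8-N7 with a bond order of 1.54. C4-C2 has made 30% of its change in bond order, and N8-C9 has made 16% of its change in bond order. On average the two forming bonds stand at 23% of their change in bond order, and the calculation adds a synchronicity of 0.68 at the transition state. The blind forecast that the transition state would be early holds: the transition state is early.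

Energies are the last thing I need. Here the level is ωB97X-D/def2-TZVP//B3LYP-D3(BJ)/def2-SVP in the gas phase, energies are told in electronic energy and a barrier is measured from the separated molecules, save where something else is named. Reaching the saddle-point geometry has a price for each molecule. Partner A pays 11.7 kcal/mol of electronic energy to distort partner A into its transition-state shape at B3LYP-D3(BJ)/def2-SVP in the gas phase. Partner B pays 5.3 kcal/mol of electronic energy to distort partner B into its transition-state shape at B3LYP-D3(BJ)/def2-SVP in the gas phase. Against these stands an electronic interaction energy of -20.9 kcal/mol between the two distorted partners at the transition state at B3LYP-D3(BJ)/def2-SVP in the gas phase. Across the whole step the calculation has a -70.1 kcal/mol reaction energy in electronic energy between the separate, relaxed molecules of the two sides at ωB97X-D/def2-TZVP//B3LYP-D3(BJ)/def2-SVP in the gas phase.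

One height remains, and I take it in two readings. The calculation offers a barrier that comes to 5.0 kcal/mol in electronic energy above the separated molecules at B3LYP/6-31G(d)//B3LYP-D3(BJ)/def2-SVP in the gas phase. Next comes a barrier that comes to 4.1 kcal/mol in electronic energy above the separated molecules at ωB97X-D/def2-TZVP//B3LYP-D3(BJ)/def2-SVP in the gas phase. The blind forecast of 10.5 kcal/mol for the barrier in electronic energy above the separated molecules at ωB97X-D/def2-TZVP//B3LYP-D3(BJ)/def2-SVP in the gas phase came out 6.4 kcal/mol too high.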